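The ether `C[O:7][CH3:1]` has O7 between two methyl groups, one of which is C1; the imine `[H]/[N:6]=[C:4](/C)CC` has C4 bearing a methyl group and an ethyl group and double-bonded to N6, which carries one hydrogen. The reaction as drawn is `C[O:7][CH3:1].[H]/[N:6]=[C:4](/C)CC>>CC[C:4](C)([NH:6][CH3:1])[O:7]C`. What changes in this step is this: a carbon-nitrogen bond forms, a carbon-oxygen bond forms, a carbon-oxygen bond breaks and a carbon-nitrogen double bond becomes a single bond; the class of this step holds steps that start from two molecules, taken from a public data set and computed anew, that share one pattern of such changes with it. Of a structure only the changing bonds, and which of them have an atom in common, decide on membership; 10 non-hydrogen atoms is the largest member's size. Both molecules are neutral as drawn, and no reacting atom carries a formal charge. The reacting atoms are four: C1 and O7 from the ether, C4 and N6 from the imine. C1-O7 breaks, which detaches one methyl group from the ether oxygen. N6-C1 forms, a new bond from the imine nitrogen to that methyl carbon. C4-O7 forms, a new bond from the imine carbon to the oxygen. C4-N6 drops to a single bond. At the saddle point the reacting atoms form a ring of four atoms. The two molecules end as the single product `CC[C:4](C)([NH:6][CH3:1])[O:7]C`, in which C4 now bears a methoxy group and the nitrogen beside its methyl and ethyl groups, and N6 bears the methyl group C1 and one hydrogen. The geometries come from B3LYP-D3(BJ)/def2-SVP; the barriers, electronic energies in the gas phase, count from the separated molecules. 72.6 kcal/mol at B3LYP-D3(BJ)/def2-SVP, 76.7 kcal/mol at ωB97M-V/def2-TZVP: this step's barrier moves by +4.1 kcal/mol between the two. That move has a median of +4.3 kcal/mol in its class (70 steps computed alike) and runs from +2.3 kcal/mol to +7.9 kcal/mol in eight of ten: this step lies inside that span. The barrier at ωB97M-V/def2-TZVP of a next step computed alike is estimated by its barrier at B3LYP-D3(BJ)/def2-SVP with the class's median added, give or take 3.6 kcal/mol: of the steps counted, eight of ten or more bear that out. Left as it stands, this step's 72.6 kcal/mol at B3LYP-D3(BJ)/def2-SVP lies 4.1 kcal/mol from its barrier at ωB97M-V/def2-TZVP; adding the median gives 76.9 kcal/mol and leaves 0.2 kcal/mol: within the allowance. This step belongs to the 70 steps counted.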